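Both reactions add water across a nitroso group. In `CC(C)(N)C(C)(C)[N:8]=[O:1].[OH2:5]>>CC(C)(N)C(C)(C)[N:8]([OH:1])[OH:5]` the water oxygen O5 binds to N8, and H5 goes from O5 to O1. On the drawn structures N8-O5 forms, O1-H5 forms, O5-H5 breaks, and N8-O1 drops to a single bond. The four reacting atoms make a ring of four at the saddle point. The product carries two hydroxyl groups on N8.

The one thing changed is the carbon group on N8, an atom that takes up a new bond. In `CC(C)(N)C(C)(C)[N:8]=[O:1]` that carbon is saturated and bears two methyl groups, and its neighbour carries two methyl groups and an amino group. In `[H]/N=C(/C)C(=C)[N:8]=[O:1]` the carbon on N8 is part of a carbon-carbon double bond, and its neighbour is the carbon of an imine.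

The forecaster reasoned that the nitroso group of the unsaturated member shares its double bond with the alkene and the imine, and that this would stabilise the reactant. It reasoned that this sharing would be given up at the saddle point as N8 turns pyramidal. The saturated member would have nothing of that kind to give up. The forecaster thought that its amino group could also reach the incoming water and help the transfer of H5. From the structures one would expect the saturated member to react with the lesser climb, by a clear margin.

A word on the energies before any of them appears: unless something else is named, an energy here is an electronic energy at B3LYP-D3/TZVP in the gas phase, and a barrier is counted from the separate reactants, each as the data set optimised it on its own. The energies are the RGD1 data set's own, at B3LYP-D3/TZVP; the set assigned each saddle point to its reaction with a trained classifier and reports no path followed from any of them at a DFT level; bond orders and charges are ours, at B3LYP-D3(BJ)/def2-SVP on the data set's geometries. On the two barriers: the blind forecast that the 3-amino-2,3-dimethylbutan-2-yl member would have the lower barrier holds: the barrier in electronic energy at B3LYP-D3/TZVP in the gas phase (above the separate reactants, each as the data set optimised it on its own) for the 3-amino-2,3-dimethylbutan-2-yl member, 46.5 kcal/mol, is lower than that for the 3-iminobut-1-en-2-yl member, 51.9 kcal/mol. The calculation gives the difference directly: the barrier in electronic energy at B3LYP-D3/TZVP in the gas phase (above the separate reactants, each as the data set optimised it on its own) of the 3-amino-2,3-dimethylbutan-2-yl member lies 5.4 kcal/mol below that of the 3-iminobut-1-en-2-yl member. On the size of the gap: the blind forecast of 3.0 kcal/mol for the gap by which the 3-amino-2,3-dimethylbutan-2-yl member would lie below the other, both barriers taken in electronic energy at B3LYP-D3/TZVP in the gas phase (above the separate reactants, each as the data set optimised it on its own), came out 2.4 kcal/mol too small.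

Now the two saddle points, bond by bond. The changed group stands on N8. The bond to ask about next is N8-O5. The calculation finds that N8-O5 at the transition state of the 3-iminobut-1-en-2-yl member, 1.81 Å, is shorter than that bond at the transition state of the 3-amino-2,3-dimethylbutan-2-yl member, 1.88 Å. Then comes the hydrogen between the two oxygens: O1-H5 at the transition state of the 3-iminobut-1-en-2-yl member, 1.22 Å, is longer than that bond at the transition state of the 3-amino-2,3-dimethylbutan-2-yl member, 1.18 Å, and O5-H5 at the transition state of the 3-iminobut-1-en-2-yl member, 1.25 Å, is shorter than that bond at the transition state of the 3-amino-2,3-dimethylbutan-2-yl member, 1.29 Å.

For charges and for how far a bond has changed, charges are IAO charges and bond orders are Wiberg bond orders in the IAO basis, at B3LYP-D3(BJ)/def2-SVP on the data set's geometries. In the saturated member, at the transition state of the 3-amino-2,3-dimethylbutan-2-yl member, N8-O5 and O5-H5 are about equally far along, and O5-H5 and O1-H5 are about equally far along at the transition state of the 3-amino-2,3-dimethylbutan-2-yl member. In the unsaturated one, at the transition state of the 3-iminobut-1-en-2-yl member, O5-H5 and O1-H5 are about equally far along. On where the saddle point lies, the transition state is central in both members.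

The charges come next. The calculation finds that the two members are about the same in the charge on O1 and the charge on H5, all at the transition state. For the water oxygen, the charge on O5 at the transition state of the 3-iminobut-1-en-2-yl member, -0.51 e, is more positive than that at the transition state of the 3-amino-2,3-dimethylbutan-2-yl member, -0.57 e. For the two sides of the step, the calculation finds that the reaction energy in electronic energy at B3LYP-D3/TZVP in the gas phase (between the molecules of the two sides, each as the data set optimised it on its own) for the 3-iminobut-1-en-2-yl member, 8.9 kcal/mol, is lower than that for the 3-amino-2,3-dimethylbutan-2-yl member, 13.2 kcal/mol.

Which distance at the transition state goes with the barrier here?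

In this pair the lower barrier in electronic energy at B3LYP-D3/TZVP in the gas phase goes with the longer N8-O5 distance at the transition state.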